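The question: which bonds have to be made and broken in `CO[C:4](=[O:5])[N-:9][N+:2]#[C:6]CC(C)C>>CO[c:4]1[o:5][c:6](CC(C)C)[n:2][n:9]1`, and what sits at the reacting atoms? The step drawn here, read from left to right, is a ring closure of an N-acyl nitrile imine to a 1,3,4-oxadiazole. The ring closes through the carbonyl oxygen of the alkoxycarbonyl group on nitrogen, not through that group's alkoxy oxygen. One bond has to be made, C6-O5, and no bond has to be broken outright. The reactant is one open chain. C4 carries the methoxy group, the double-bonded carbonyl oxygen O5 and N9. N9 bears the formal negative charge and is joined to N2, which bears the formal positive charge. N2 is triple-bonded to C6, and C6 carries an isobutyl group, attached through its methylene carbon. The product is neutral and holds a five-membered ring running C4, O5, C6, N2, N9. With the ring drawn in alternating single and double bonds, C4-O5 drops to a single bond, N9-C4 rises to a double bond, and C6-N2 drops to a double bond. O5 has one neighbour in the reactant and two in the product, C4 and C6. C6 has two neighbours in the reactant, N2 and the methylene carbon, and gains O5 as its third in the product. As its zero a barrier has the reactant at its lowest located minimum; nothing was optimised in a solvent model: the gas-phase geometries are kept, and the energy in such a model is computed on them as they are; all barriers rest on electronic energies from B3LYP-D3(BJ)/def2-SVP. From the gas phase to a conductor-like polarizable continuum model of acetonitrile this step's barrier goes from 12.3 kcal/mol to 13.3 kcal/mol, and the shift is +1.0 kcal/mol. With 134 steps of this class counted, the same change of medium shifts the barrier by +1.5 kcal/mol in the median, and by +0.6 kcal/mol to +1.9 kcal/mol in eight of ten; this step, itself counted, lies within that span. As for a further step of this class, add 1.5 kcal/mol to its barrier in the gas phase to estimate the one in the conductor-like model of acetonitrile; the margin that goes with the estimate is 0.9 kcal/mol, the farthest that the span runs from its median; what the margin covers is the shift's spread among the counted steps, not a model's error; more than half of the median shift is margin here (0.9 kcal/mol of 1.5 kcal/mol): the direction carries to a further step, the size much less so. For the step at hand, 12.3 kcal/mol plus 1.5 kcal/mol gives 13.8 kcal/mol, and the calculation in the conductor-like model of acetonitrile has 13.3 kcal/mol, a distance of 0.5 kcal/mol, inside the margin; without the 1.5 kcal/mol of the rule the gap is 1.0 kcal/mol.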